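`[CH2:5]=[N+:7]=[N-:3].CS[CH:6]=[CH2:8]>>CS[C@H:6]1[N:3]=[N:7][CH2:5][CH2:8]1`

`[CH2:5]=[N+:7]=[N-:3].COC[CH:6]=[CH2:8]>>COC[C@H:6]1[N:3]=[N:7][CH2:5][CH2:8]1`

One class holds both reactions shown: taken from left to right as drawn, either one is a 1,3-dipolar cycloaddition of a diazo compound to an alkene.

Same in both: the left-hand side has the diazo compound, a chain C5, N7, N3, plus a terminal alkene with carbons C6 and C8; the right-hand side is one molecule, a ring of five atoms running C6, N3, N7, C5, C8. Two new bonds on the right: C5-C8 and N3-C6. The double bonds C5-N7 and C8-C6 are gone: each drops to a single bond. The formal charges on N7 and N3 are gone too. One group differs between the members, and on both sides it sits on C6, an atom whose bonds change. In the methylthio member, the group's sulfur is bonded directly to C6. In the methoxymethyl member, the group's methylene carbon is bonded to C6, and the oxygen is the next atom along.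

Lower means more negative or less positive, and a lower member is named only where the two differ by more than 1.0 kcal/mol; neither the kind of energy nor the medium changes: each number is an electronic reaction energy in the gas phase; right-hand side less left-hand side, taken between the separate, relaxed molecules of the two sides: that is either member's reaction energy; the same structures, those optimised at B3LYP-D3(BJ)/def2-SVP, are used at both levels.

For the reaction energy at B3LYP/def2-SVP the calculation returns -27.9 kcal/mol for the methylthio member and -31.2 kcal/mol for the methoxymethyl member: a difference of 3.3 kcal/mol, and the methoxymethyl member lies lower.

At B3LYP-D3(BJ)/def2-SVP the reaction energy of the methylthio member is -34.2 kcal/mol and that of the methoxymethyl member -35.9 kcal/mol; the methoxymethyl member's reaction energy is the lower of the two, by 1.7 kcal/mol.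

On paper, the methoxymethyl member's reaction forwards and the methylthio member's backwards add up to an exchange, whose energy is the methoxymethyl member's reaction energy less the methylthio member's.

The methylthio member's reaction energy shifts by -6.3 kcal/mol between B3LYP/def2-SVP and B3LYP-D3(BJ)/def2-SVP; the methoxymethyl member's shifts by -4.7 kcal/mol; the difference between the two changes by 1.6 kcal/mol, from -3.3 kcal/mol to -1.7 kcal/mol.

In this class, where 134 pairs of 154 reactions are counted, a reaction energy shifts by 6.6 kcal/mol in the median, a difference by 0.6 kcal/mol (sizes only); eight in ten differences change by 1.2 kcal/mol at most; ranking is possible at B3LYP/def2-SVP for 92 pairs: at B3LYP-D3(BJ)/def2-SVP the ranking comes out the same in 81, opposite in none, too close to call in 11; this pair was itself counted for the class.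

On a further pair from this class, take the difference at B3LYP-D3(BJ)/def2-SVP to be its value at B3LYP/def2-SVP: within 1.2 kcal/mol of that value eight times out of ten; the ranking is kept in 81 of 92 ranked pairs; a difference changes by 0.6 kcal/mol in the median, a reaction energy on its own shifts by 6.6 kcal/mol: at least twice as much; whether either level is right in itself, these counts do not say.

This pair's own difference changes by 1.6 kcal/mol between the two settings, outside the rule's 1.2 kcal/mol; at B3LYP/def2-SVP as at B3LYP-D3(BJ)/def2-SVP, the lower reaction energy belongs to the methoxymethyl member.

How often such an estimate holds was counted on some computed cases of the class; for further cases it may hold less often.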